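`CC(=O)N(C)[C:6]1=[CH:2][CH:4]=[C:5](C)[CH2:1][S:7](=O)(=O)[CH2:3]1`

C1-S7 and C3-S7 are the two bonds to break here, and no new link between separate atoms has to be made: `CC(=O)N(C)[C:6]1=[CH:2][CH:4]=[C:5](C)[CH2:1][S:7](=O)(=O)[CH2:3]1>>CC(=O)N(C)[C:6](/[CH:2]=[CH:4]\[C:5](C)=[CH2:1])=[CH2:3].O=[S:7]=O`. As drawn, from left to right, this step is a cheletropic loss of sulfur dioxide from a 2,7-dihydrothiepine 1,1-dioxide to a hexa-1,3,5-triene whose middle double bond is cis along the chain.

Reactant first: a seven-membered ring in which S7 sits between the methylene carbons C1 and C3 and carries two oxygens, each by a double bond. Going round from C3, the ring runs through C6, C2, C4, C5 and C1, then back to S7. C6-C2 and C5-C4 are its two carbon-carbon double bonds, joined by the single bond between C2 and C4. C6 carries the amide nitrogen, and that nitrogen bears a methyl group and an acetyl group. C5 carries a methyl group. C2 and C4 have one hydrogen each.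

Now the changes. C1-S7 and C3-S7 break, and S7 departs with both its oxygens as sulfur dioxide. C1-C5, C4-C2 and C6-C3 each rise to a double bond. C5-C4 and C2-C6 each drop to a single bond. New in the organic product is an open carbon chain with three double bonds, with C1 and C3 as its methylene ends, each now bearing two hydrogens and a single carbon neighbour.

B3LYP-D3(BJ)/def2-SVP, gas phase, for energies, geometries and harmonic frequencies alike; in this class one molecule passes through the saddle point, and both barriers count from the reactant at its lowest located minimum. To the electronic barrier is added the change in zero-point energy, the energy that a molecule's vibrations keep even at absolute zero. The electronic barrier of this step, 19.9 kcal/mol, becomes 17.8 kcal/mol with zero-point energy: the correction amounts to -2.1 kcal/mol. Among 109 steps of this class the correction runs from -3.0 kcal/mol to -2.5 kcal/mol in four cases of five, with -2.7 kcal/mol as its median; the step told here lies over that range. A margin of 0.3 kcal/mol around the electronic barrier less 2.7 kcal/mol took in at least four in five of these steps: keep it for a further step. What the median correction gives here, 17.2 kcal/mol, misses the computed 17.8 kcal/mol by 0.6 kcal/mol: outside the margin. B3LYP-D3(BJ)/def2-SVP puts this step's electronic barrier too low: on the same geometries ωB97M-V/def2-TZVP gives 35.3 kcal/mol.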